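`[CH2:3]=[NH+:6][CH2-:1].COC[C:4]#[CH:2]`

Let us start with the ring of five atoms in which the bonds change: going round it, we meet C1, N6, C3, C2 and C4. We write the reaction on the board: `[CH2:3]=[NH+:6][CH2-:1].COC[C:4]#[CH:2]>>COC[C:4]1=[CH:2][CH2:3][NH:6][CH2:1]1`. The step drawn here, read from left to right, is a 1,3-dipolar cycloaddition of an azomethine ylide to an alkyne.

Take the left side atom by atom. In `[CH2:3]=[NH+:6][CH2-:1]` we have a chain of three heavy atoms. C3 is a methylene end, drawn double to N6. N6 carries a hydrogen and the positive formal charge. C1 is the other methylene end, drawn single to N6, and it carries the negative formal charge. In `[CH:2]#[C:4]COC` the atoms C2 and C4 are joined by a triple bond. C2 carries one hydrogen, and C4 carries the methoxymethyl group. On the right stands `COCC1=CCNC1`, a ring of five atoms with one nitrogen and one carbon-carbon double bond.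

Now we go through what has to change. C3-C2 forms, and C1-C4 forms: these two new bonds close the ring. C3-N6 drops to a single bond. C2-C4 is drawn as a triple bond on the left and as a double bond on the right, and the methoxymethyl group stays on C4. N6 keeps its hydrogen and is neutral in the drawing on the right, where both formal charges are gone.

We fix our terms before any number goes on the board. Unless something else is named, barriers are counted from the complex of the two partners and given in electronic energy, in the gas phase, at B3LYP-D3(BJ)/def2-SVP. Charges are IAO charges and bond orders are Wiberg bond orders in the IAO basis.

The structures are in place, so we take the open matters one at a time. Where along the path does the transition state lie? 22% of the stretch of the path in which the bonds change lies before the transition state. How do the two forming bonds stand there? At the transition state the two forming bonds stand, on average, at 16% of their change in bond order; under 40% counts as early and over 60% as late, so it is early; the per cent of the stretch measures something else, the place on the way. And how high does that transition state stand? The calculation gives a barrier of 2.0 kcal/mol above the complex of the two partners, in electronic energy at B3LYP-D3(BJ)/def2-SVP in the gas phase. Beside it stands a barrier of 2.8 kcal/mol above the complex of the two partners, in electronic energy at ωB97M-V/def2-TZVP//B3LYP-D3(BJ)/def2-SVP in the gas phase. Along the path the bonds change in one stage.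

We walk the path from the reactant end, with our eyes on two pairs of atoms. Take C3 with C2 and C1 with C4: 26% of the way along the stretch of the path in which the bonds change, the electronic energy at B3LYP-D3(BJ)/def2-SVP in the gas phase lies 2.0 kcal/mol above the complex of the two partners; C3-C2 measures 2.47 Å (bond order 0.23), C1-C4 measures 2.51 Å (0.21). We stay with C3-C2 and C1-C4: 96% of the way along that stretch, the energy lies at -63.0 kcal/mol; C3-C2 measures 1.62 Å (bond order 0.96), C1-C4 measures 1.66 Å (0.93). The path goes on beyond the point at 96% of that stretch: the energy there is still 16.3 kcal/mol above the minimum at the product end of the path. The calculation arrives at a -79.3 kcal/mol reaction energy between the minima at the two ends of the path, in electronic energy at B3LYP-D3(BJ)/def2-SVP in the gas phase.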